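Let us begin with what the two paths share, and you will see that it is nearly everything. Both start from the same allyl vinyl ether, `C[C:8](=[CH2:2])[O:7][CH2:4]/[CH:3]=[CH:5]/c1ccncc1`. Follow the chain with me. C2 is a methylene end, joined by a double bond to C8. C8 bears a methyl group and the oxygen O7. O7 is bonded to the methylene carbon C4, C4 to C3, and C3 is joined by a double bond to C5, the carbon that bears the pyridyl ring.

What has to happen? The whole change reads `C[C:8](=[CH2:2])[O:7][CH2:4]/[CH:3]=[CH:5]/c1ccncc1>>C[C:8]([CH2:2][C@H:5](c1ccncc1)[CH:3]=[CH2:4])=[O:7]`. One bond forms: C2-C5 is the new bond between the two carbon ends of the chain. One bond breaks: O7-C4 is lost. Around them the double bonds shift. C8-O7 rises to a double bond, and that gives the ketone. C4-C3 rises to a double bond, and that gives the vinyl group. C2-C8 drops to a single bond, and C3-C5 drops to a single bond. In both paths the reacting atoms form a ring of six atoms at the transition state.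

Where, then, is the fork? It lies in the shape of that ring. In both paths C5 turns into a stereocentre. The chair path ends at `C=C[C@H](CC(C)=O)c1ccncc1`. The boat path ends at `C=C[C@@H](CC(C)=O)c1ccncc1`. These two products are mirror images of each other, but the hand drawn is arbitrary: each path gives both enantiomers equally. You now have three questions. How high is each barrier? How far has each of the two main bonds come at each saddle point? In what do the two saddle points differ?

Take the bonds to begin with, and a word on the measure: the bond orders are of Wiberg's kind, in the IAO basis and the charges are IAO charges, at B3LYP-D3(BJ)/def2-SVP. Which of the two has come further in the chair? The analysis says that at the chair transition state, C2-C5 is less advanced than O7-C4. And in the boat? There too, at the boat transition state, C2-C5 is less advanced than O7-C4. As for the place of the saddle point along the way, the transition state is central in both paths. Set the two side by side and the two paths are about the same in the share of its change in bond order that C2-C5 has made, the share of its change in bond order that O7-C4 has made, the charge on C2, the charge on O7, the charge on C4 and the charge on C5, all at the transition state.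

Now the energies, and their convention comes before them: unless something else is named, an energy here is an electronic energy at ωB97M-V/def2-TZVP on geometries from B3LYP-D3(BJ)/def2-SVP in the gas phase, and a barrier is counted from the reactant at its lowest located minimum. What does the product side look like? For these two mirror-image ketones, the reaction energy in electronic energy between the separate, relaxed molecules of the two sides at ωB97M-V/def2-TZVP//B3LYP-D3(BJ)/def2-SVP in the gas phase on the boat path, -16.4 kcal/mol, and that on the chair path, -16.4 kcal/mol, are about the same.

That leaves the barriers from the common zero. How wide is the gap between the two shapes? In the calculation, going from the boat path to the chair path lowers the barrier in electronic energy above the reactant at its lowest located minimum at ωB97M-V/def2-TZVP//B3LYP-D3(BJ)/def2-SVP in the gas phase by 3.1 kcal/mol, from 36.1 kcal/mol to 33.0 kcal/mol. Does the geometry's own level see a gap too? There, the barrier in electronic energy above the reactant at its lowest located minimum at B3LYP-D3(BJ)/def2-SVP in the gas phase on the boat path, 29.9 kcal/mol, is higher than that on the chair path, 27.8 kcal/mol. On these computed barriers, the chair path is favoured over the boat path, of the paths computed.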